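As drawn in `COC(=O)C[C@@H](C)[CH:5]=[O+:8][BH3-:7]>>COC(=O)C[C@@H](C)[CH2:5][O:8][BH2:7]`, C5 is a formyl carbon: it carries one hydrogen of its own, stands in a double bond to O8, and sits on a saturated carbon. That neighbouring carbon is a stereocentre with a methyl group and one hydrogen, and from it a methylene group leads to a methyl ester, whose carbonyl carbon has two carbons between itself and C5. O8 is bonded to boron B7 and bears the formal positive charge. B7 bears three hydrogens, one of them named H7, and the formal negative charge. The reactant is one open-chain molecule, an aldehyde bound through its oxygen to borane. In the single step drawn, H7 moves from boron to carbon: the H7-C5 bond forms, the B7-H7 bond breaks and C5-O8 drops to a single bond. The product carries no formal charges: C5 now bears two hydrogens, and O8 links it to a boron that bears two hydrogens.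

The numbers of 37 reactions of our own computing, each, as drawn, a hydride shift from boron to carbon in the Lewis adduct of a borane and a carbonyl compound, stand together on a card (a summary in numbers, counted over reactions of one class) of this reaction's class; without exception they start from the adduct of an aldehyde whose formyl group stands on a saturated carbon, and borane or dimethylborane, and have their barrier counted from that adduct, not from the free reactants. At ωB97M-V/def2-TZVP//B3LYP-D3(BJ)/def2-SVP in the gas phase, all energies are electronic; a barrier counts from the minimum at the reactant end of the path. From 11.0 kcal/mol to 14.1 kcal/mol run the middle eight tenths of the card's barriers; the median of all is 13.3 kcal/mol. The card checks itself: one member is left out and estimated by the median of the rest, and so each in turn; the mean miss is 0.9 kcal/mol, and for 86% of the members the estimate comes within two kcal/mol. For this reaction the estimate, the median of the other members, is 13.3 kcal/mol. For this reaction the calculation gives a barrier of 15.0 kcal/mol. This reaction's barrier falls over the upper end of the span of eight of ten of the card's barriers. The estimate missed by 1.7 kcal/mol, too low; that is larger than the card's mean error of 0.9 kcal/mol. At the saddle point, the card has H7-C5 between 1.94 Å and 2.12 Å in eight of ten reactions and estimates 2.08 Å; calculated: 2.01 Å; the card has B7-H7 between 1.24 Å and 1.26 Å in eight of ten reactions and estimates 1.24 Å; calculated: 1.25 Å.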